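The ring of atoms in which the bonds change is assembled from two separate molecules in the reaction `[CH2:1]=[S+:6][O-:5].O=C/[CH:8]=[CH:3]/c1ccco1>>O=C[C@H:8]1[O:5][S:6][CH2:1][C@@H:3]1c1ccco1`. At the saddle point the reacting atoms C1, S6, O5, C8 and C3 form a ring of five atoms, and the shape of that transition state is exo, with the aldehyde's carbonyl group s-cis to the reacting double bond C3-C8. As drawn, from left to right, this step is a 1,3-dipolar cycloaddition of a sulfine (a thiocarbonyl oxide) to an alkene.

The three-atom component is the sulfine, with the chain C1, S6, O5. C1 is a methylene end that carries two hydrogens and is joined by a double bond to S6. S6 bears the formal positive charge and is joined by a single bond to O5, which bears the formal negative charge. This component carries no further substituent. The two-atom component is the carbon-carbon double bond C3-C8 of an unsaturated aldehyde. C8 bears one hydrogen and the aldehyde group, whose carbon is joined directly to it. C3 bears one hydrogen and a furan ring, attached through the ring carbon next to the furan oxygen. As drawn, the aldehyde group and the furan ring stand trans across C3-C8. Both groups stand on the reacting carbons and reach the product unchanged.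

Two bonds form. C1-C3 is a new bond, joining the methylene end of the sulfine to the carbon that bears the furan ring. O5-C8 is a new bond, joining the sulfine oxygen to the carbon that bears the aldehyde group. C1-S6 drops to a single bond, and C3-C8 drops to a single bond. S6-O5 is drawn as a single bond on both sides of the arrow. The formal charges on S6 and O5 are absent from the product.

The product is a saturated ring of five atoms holding one oxygen, one sulfur and three carbons, in the sequence O5, S6, C1, C3, C8 and back to O5. Within it, C8 is bonded to O5, C3, the aldehyde carbon and one hydrogen, and C3 to C1, C8, the furan ring and one hydrogen. Both are stereocentres as drawn, while C1 is a methylene group between S6 and C3. The drawn structures fix the connections at the two ends of the step. How far each bond has come at the saddle point is a question for the path traced from that point down to both ends.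

Energies are electronic, at B3LYP-D3(BJ)/def2-SVP in the gas phase, counted from the complex of the two partners; how far a bond has come means the share made of its change in Wiberg bond order between the path's two ends. This step's barrier is 16.3 kcal/mol and its reaction energy -27.6 kcal/mol. At the saddle point C1-C3 measures 2.05 Å (bond order 0.48) and O5-C8 measures 2.20 Å (bond order 0.33). There the two forming bonds have come 41% of their way on the mean; in its class, 299 steps computed alike, the median is 37% and eight of ten lie between 33% and 39%: this step lies over the upper end of that span. Of these steps the half with a reaction energy of -30.6 kcal/mol or under has its saddle points at a median of 36%, the other half at 38%: in this class the bonds have come less far at the saddle points of the more downhill steps; this step is of the less downhill half. Beside two other classes computed alike, from the most downhill on, each with its median reaction energy and the median of how far the bonds have come at its saddle points: a Curtius rearrangement, 165 steps: -47.7 kcal/mol, 35%; this step's class, 299 steps: -30.6 kcal/mol, 37%; a retro-hetero-Diels-Alder loss of carbon dioxide from a 3,6-dihydro-2-pyranone to a diene, 409 steps: -0.4 kcal/mol, 53%. Within 4 points of the median of this step's class: there lie eight of ten or more of its steps, and so much a next step of the class has to allow for; less far the more downhill that next step is. The def2-SVP basis is too small for the bonds of oxidised sulfur. On the same geometries the more reliable ωB97M-V/def2-TZVP gives this step a barrier of 23.6 kcal/mol. At ωB97M-V/def2-TZVP the median reaction energy for this step's class would be about -27 kcal/mol in place of -30.6 kcal/mol. At ωB97M-V/def2-TZVP the median reaction energy for the Curtius rearrangement would be about -56 kcal/mol in place of -47.7 kcal/mol.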